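`C/[C:8](=[N:7]\N)[C@@H:3](O)[CH:6]=O`

Let us start with the bonds. C6-N7 forms and C3-C6 breaks. The formyl carbon C6 leaves the carbinol carbon C3 and ends up on the imine nitrogen N7. We draw the reactant as `C/[C:8](=[N:7]\N)[C@@H:3](O)[CH:6]=O` and the product as `C/[C:8]([N:7](N)[CH:6]=O)=[CH:3]\O`. In the reactant C3 carries the hydroxyl group and the formyl group, and it is joined to C8, which holds the methyl group and the double bond to N7. In the product N7 carries the amino group and the formyl group. C3-C8 rises to a double bond, and C8-N7 drops to a single bond. So we go from a hydrazone with an aldehyde beside it to an enol whose nitrogen is formylated.

The atoms that take part are C3, C6, N7 and C8, and at the saddle point these reacting atoms form a ring of four atoms. The formyl group travels across the C3-C8-N7 unit in the same step.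

Now we need an energy, and with it a convention. For everything we write on this board, barriers are counted from the minimum at the reactant end of the path; unless something else is named they are given in electronic energy, in the gas phase, at B3LYP-D3(BJ)/def2-SVP. The saddle point and the minima on both sides were optimised at that level, and every other level is a single point on those geometries.

How high is this barrier at the geometry's own level? What does each of the other levels give for the same saddle point? We take the levels one name after another.

For the migration of C6, on the geometries optimised at B3LYP-D3(BJ)/def2-SVP, the saddle point's and those of the minima on both sides, the barrier in electronic energy above the minimum at the reactant end of the path in the gas phase comes to 50.3 kcal/mol at B3LYP-D3(BJ)/def2-SVP, 50.5 kcal/mol at B3LYP/def2-SVP, 54.4 kcal/mol at M06-2X/def2-TZVP and 54.6 kcal/mol at ωB97M-V/def2-TZVP.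

Next question: what does each level give for the energy between the two ends of the path? The geometry's own level yields a -4.2 kcal/mol reaction energy in electronic energy between the minima at the two ends of the path at B3LYP-D3(BJ)/def2-SVP in the gas phase. Leaving the dispersion term away, we get a -4.0 kcal/mol reaction energy in electronic energy between the minima at the two ends of the path at B3LYP/def2-SVP//B3LYP-D3(BJ)/def2-SVP in the gas phase. The next level on the board returns a -2.4 kcal/mol reaction energy in electronic energy between the minima at the two ends of the path at M06-2X/def2-TZVP//B3LYP-D3(BJ)/def2-SVP in the gas phase. From the fourth level we have a -0.9 kcal/mol reaction energy in electronic energy between the minima at the two ends of the path at ωB97M-V/def2-TZVP//B3LYP-D3(BJ)/def2-SVP in the gas phase.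

Now the shifts against the geometry's own level, in the same order. As for the dispersion term, at B3LYP-D3(BJ)/def2-SVP, in electronic energy, the D3(BJ) dispersion term moves the barrier, counted from the minimum at the reactant end of the path, by 0.2 kcal/mol, which counts as about the same. Then, in electronic energy in the gas phase, the change from B3LYP-D3(BJ)/def2-SVP to M06-2X/def2-TZVP//B3LYP-D3(BJ)/def2-SVP raises the barrier, counted from the minimum at the reactant end of the path, by 4.1 kcal/mol. And for the fourth level, in electronic energy in the gas phase, the change from B3LYP-D3(BJ)/def2-SVP to ωB97M-V/def2-TZVP//B3LYP-D3(BJ)/def2-SVP raises the barrier, counted from the minimum at the reactant end of the path, by 4.3 kcal/mol.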